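The 3-furyl member: `c1cc([C:6]#[N+:1][CH-:4][C:10]2=[C:3]([CH3:9])CCC2)co1>>c1cc(/[CH:6]=[N:1]/[CH:4]=[C:10]2/CCC[C:3]2=[CH2:9])co1`

The propyl member: `CCC[C:6]#[N+:1][CH-:4][C:10]1=[C:3]([CH3:9])CCC1>>CCC/[CH:6]=[N:1]/[CH:4]=[C:10]1/CCC[C:3]1=[CH2:9]`

Taken from left to right as drawn, each of the two reactions is a [1,6] shift of hydrogen from a methyl group, cis to the dipole on the far carbon of the vinyl group, to the nitrile carbon of a C-vinyl nitrile ylide, giving a 2-azatriene.

The single change between the two structures: C6 carries a 3-furyl ring in the 3-furyl member and a propyl chain in the propyl member. On the left-hand side of each stands a nitrile ylide: C6 is triple-bonded to N1, which bears the positive charge, and N1 is bonded to C4, a CH with the negative charge. C4 is attached to C10, and C10 is double-bonded to C3 in a carbocycle; C3 bears the methyl group C9, with H9 among its hydrogens. The carbocycle has five ring atoms. On the right-hand side stands the neutral azatriene, with both charges gone. H9-C6 forms and H9-C9 breaks, leaving C9 as a methylene end. C9-C3 rises to a double bond, C10-C4 rises to a double bond, and C3-C10 drops to a single bond. The triple bond of the ylide appears as a carbon-nitrogen double bond. The changed group sits directly on C6 on each side, an atom whose bonds change: on the left as its one substituent, on the right beside H9 on that same carbon.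

Lower means further towards the negative; at 1.0 kcal/mol or less apart, two reaction energies are too close to call; neither the level nor the medium changes: each number is a reaction energy at B3LYP-D3(BJ)/def2-SVP in the gas phase; both reaction energies are defined alike: the difference between the reactant and the product, each at its lowest located minimum, with the left-hand side subtracted; reactants and products keep the structures optimised at B3LYP-D3(BJ)/def2-SVP, where their harmonic frequencies are computed as well; the zero-point-corrected energy of a molecule is its electronic energy together with what its harmonic vibrations hold at absolute zero.

In electronic energy, -22.4 kcal/mol is computed as the reaction energy of the 3-furyl member, -20.0 kcal/mol as that of the propyl member; the 3-furyl member's reaction energy is the lower of the two, by 2.4 kcal/mol.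

For the reaction energy in the zero-point-corrected energy the calculation returns -21.5 kcal/mol for the 3-furyl member and -19.1 kcal/mol for the propyl member; the two differ by 2.4 kcal/mol, with the 3-furyl member the lower.

The difference, the propyl member's reaction energy less the 3-furyl member's, is what a formal exchange would cost or give: the propyl member's reaction forwards together with the 3-furyl member's backwards.

The shifts from electronic energy to the zero-point-corrected energy are +0.9 kcal/mol (the 3-furyl member) and +0.9 kcal/mol (the propyl member): the difference stays at +2.4 kcal/mol, the same to the tenth.

Within the class (123 counted pairs from 113 reactions), the median shift of a reaction energy is 1.0 kcal/mol in size, the median change of a difference 0.2 kcal/mol; eight in ten differences change by 0.3 kcal/mol or less; ranking is possible in electronic energy for 88 pairs: in the zero-point-corrected energy the ranking comes out the same in 85, opposite in none, too close to call in 3; this pair was itself counted for the class.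

For a pair of the class that was not counted, the difference in electronic energy is kept as the estimate in the zero-point-corrected energy, with 0.3 kcal/mol either way covering eight cases out of ten; the lower member stays the lower in 85 of 88 pairs that can be ranked; a difference changes by 0.2 kcal/mol in the median, a reaction energy on its own shifts by 1.0 kcal/mol: at least twice as much; agreement between the two settings is counted; the accuracy of the harmonic treatment is a separate matter.

In this pair the difference is the same to the tenth at both settings, within the rule's 0.3 kcal/mol; the 3-furyl member stays the lower member, in electronic energy and in the zero-point-corrected energy.

How often such an estimate holds was counted on some computed cases of the class; for further cases it may hold less often.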